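Which groups sit on the reacting atoms of `c1cncc([C:1](/[CH:8]=[CH:9]/COC[CH:3]=[CH2:2])=[CH2:6])c1>>c1cncc([C:1]2=[CH:8][C@@H:9]3COC[C@H:3]3[CH2:2][CH2:6]2)c1`? C1 bears a pyridine ring, joined through the ring carbon meta to the ring nitrogen, and C1 carries no hydrogen. C6 is a methylene end, double-bonded to C1. C8 bears one hydrogen and stands between C1 and C9, so the atoms C6, C1, C8 and C9 make up a conjugated chain of two double bonds. C9 bears one hydrogen and the start of a tether.

What does that tether link? From C9 a chain of three atoms runs to C3: a methylene group, the ether oxygen, a second methylene group. C3 bears one hydrogen besides this chain, and C2 is a methylene end, double-bonded to C3. The conjugated chain and the third double bond belong to one molecule, `C=CCOC/C=C/C(=C)c1cccnc1`.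

The step drawn here, read from left to right, is an intramolecular Diels-Alder reaction.

Which bonds are new? C9-C3 forms, between the two carbons that carry the tether. C6-C2 forms, between the two methylene ends.

What becomes of the three double bonds of the reactant? C9-C8 drops to a single bond. C1-C6 drops to a single bond. C3-C2 drops to a single bond. C8-C1 rises to a double bond, so the one double bond outside the pyridine ring in the product lies between the carbon that bears the pyridine ring and its neighbour C8.

What does the product look like as drawn? The reactant holds one ring, the pyridine. The product, `[CH:8]1=[C:1](c2cccnc2)[CH2:6][CH2:2][C@@H:3]2COC[C@@H:9]12`, holds three: the pyridine, a cyclohexene ring made of carbons alone, and a tetrahydrofuran ring that holds the former tether. The cyclohexene and the tetrahydrofuran share one edge, the new bond C9-C3. C9 and C3 each keep one hydrogen and are stereocentres in the product as drawn.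

How far have C9-C3 and C6-C2 come at the saddle point, and where does this step stand among the steps of its class?

How far a bond has come means the share that it has made of its change in Wiberg bond order between the path's two ends; energies are electronic, at B3LYP-D3(BJ)/def2-SVP, in the gas phase, counted from the minimum at the reactant end of the path. This step's barrier is 18.8 kcal/mol and its reaction energy -37.2 kcal/mol. The saddle point in numbers: C9-C3 2.23 Å (bond order 0.31) and C6-C2 2.30 Å (bond order 0.36).

On the mean the two forming bonds have come 34% of their way at the saddle point; the 166 steps of its class computed alike show a median of 35%, eight of ten between 33% and 38%: this step lies at the lower edge of that span, within a point of its end. Halved at the median of their reaction energies, -36.3 kcal/mol, these steps show a median of 34% at the saddle points of the more downhill half and of 37% in the other half: in this class the bonds have come less far at the saddle points of the more downhill steps; this step is of the more downhill half. Beside two other classes computed alike, from the most downhill on, each with its median reaction energy and the median of how far the bonds have come at its saddle points: this step's class, 166 steps: -36.3 kcal/mol, 35%; a hetero-Diels-Alder reaction of a diene with a heterodienophile, 614 steps: -15.4 kcal/mol, 43%; a loss of dinitrogen from a 2,5-disubstituted tetrazole to a nitrile imine, 74 steps: +20.4 kcal/mol, 68%. A next step of this step's class has 3 points to allow for around the class's median: eight of ten or more of its steps keep within that; less far the more downhill that next step is.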